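I look at what the forecaster looked at: `Fc1cccc([C@H:9]([F:1])[CH2:6][SiH3:2])c1>>Fc1cccc([CH:9]=[CH2:6])c1.[F:1][SiH3:2]`. The forecaster reasoned that silicon would be the key actor in this step.

I pause to read the drawing for myself. C9 carries F1 and the aryl ring. C6 is the methylene beside it, and C6 carries the silyl group through Si2. The ring has a second fluorine in the meta position, and it is the same on both sides of the arrow. Si2-F1 forms. Si2-C6 breaks. C9-F1 breaks. C6-C9 rises to a double bond. That makes one bond formed and two lost. I commit to that reading. The step drawn here, read from left to right, is a four-centre beta-elimination of a 2-substituted ethylsilane.

Back to the forecaster's line of thought. The forecaster reasoned that silicon would accept the incoming fluorine while still holding its carbon. It reasoned that silicon would bind fluorine strongly, so Si2-F1 should already be short at the saddle point. The forecaster assumed that C9-F1 would be stretched beyond its normal length, because the fluorine would have to reach across to silicon. The forecaster reasoned that the four-centred arrangement and the cost of breaking a carbon-fluorine bond would weigh on the barrier. It also reasoned that the aryl and silyl groups would stabilise charge developing on C9, and it judged that this would take back part of the cost. The forecaster concluded that a partly loosened Si2-C6 would balance an advanced Si2-F1, and it expected the transition state to sit midway between the two ends.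

Now the calculation takes over. I begin with geometry. The reactant gives me the baseline, with a C9-F1 distance of 1.39 Å at the reactant end of the path and an Si2-C6 distance of 1.90 Å. I move to the saddle point and take the stretching bond. The optimised structure has a C9-F1 distance of 1.93 Å at the transition state. The forecast of 2.00 Å for C9-F1 is 0.07 Å longer than the calculated value and counts as a hit.

The fluorine's new partner comes next. The same structure holds an Si2-F1 distance of 1.88 Å. The forecast of 1.85 Å for Si2-F1 is 0.03 Å shorter than the calculated value and counts as a hit. For scale, the path closes with an Si2-F1 distance of 1.64 Å at the product end of the path. One bond remains to check. The saddle point has an Si2-C6 distance of 2.07 Å at the transition state.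

I turn to the energy. Energies are given in electronic energy at ωB97M-V/def2-TZVP//B3LYP-D3(BJ)/def2-SVP in the gas phase, unless something else is named, and a barrier is counted from the reactant at its lowest located minimum. Between the two ends of the step lies a -14.2 kcal/mol reaction energy in electronic energy between the separate, relaxed molecules of the two sides at ωB97M-V/def2-TZVP//B3LYP-D3(BJ)/def2-SVP in the gas phase. The climb to the saddle point comes out as a barrier of 30.7 kcal/mol in electronic energy above the reactant at its lowest located minimum at ωB97M-V/def2-TZVP//B3LYP-D3(BJ)/def2-SVP in the gas phase. The blind forecast of 36.0 kcal/mol for the barrier in electronic energy above the reactant at its lowest located minimum at ωB97M-V/def2-TZVP//B3LYP-D3(BJ)/def2-SVP in the gas phase lies 5.3 kcal/mol over the calculated value.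

What remains is the look of the transition state. The charges are IAO charges and the bond orders are of Wiberg's kind, in the IAO basis, at B3LYP-D3(BJ)/def2-SVP. I take the charges on the two atoms of the new bond. The silicon centre carries a charge of 0.62 e on Si2 at the reactant end of the path, and then a charge of 0.78 e on Si2 at the transition state. The migrating fluorine carries a charge of -0.33 e on F1 at the reactant end of the path, and then a charge of -0.52 e on F1 at the transition state.

Bond orders now. The saddle point has a bond order of 0.34 for Si2-F1 and a bond order of 0.29 for C9-F1. For the other two bonds it has a bond order of 0.58 for Si2-C6 and a bond order of 1.28 for C6-C9. The bond order of Si2-C6 at the transition state, 0.58, is larger than that of C9-F1, 0.29.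

How far has each bond come? I go through them one at a time. Si2-F1 has covered 49% of the way to its product bond order at the transition state. C9-F1 has covered 67% of the way to its product bond order. Si2-C6 has covered 36% of the way to its product bond order. At the transition state, Si2-C6 is less advanced than C9-F1. Along the path the bonds change in one stage. The step has a synchronicity of 0.84 at the transition state. On average the three forming and breaking bonds stand at 51% of their change in bond order at the transition state. As for where the saddle point sits, the blind forecast that the transition state would be central holds: the saddle point is central.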